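Look at what sits on the reacting atoms before anything else. One reactant is `Cl[C:9]#[N+:4][N-:1]c1ccccc1`, a nitrile imine: the end carbon C9 carries the chlorine, the end nitrogen N1 carries the phenyl ring, and N4 stands between them with no group of its own. The other reactant is `N#CC[CH:7]=[CH2:5]`. Its double bond runs between C7 and C5. C7 carries a cyanomethyl group, and C5 is a bare methylene end, with the cyano group one carbon away from the double bond.

The two ends of the nitrile imine have to bond to the two alkene carbons, and that can happen in two ways. On the path named substituted carbon at nitrogen, drawn as `Cl[C:9]#[N+:4][N-:1]c1ccccc1.N#CC[CH:7]=[CH2:5]>>N#CC[C@H:7]1[N:1](c2ccccc2)[N:4]=[C:9](Cl)[CH2:5]1`, C9-C5 forms and N1-C7 forms, which puts the cyanomethyl-bearing carbon next to the phenyl nitrogen. On the path named substituted carbon at carbon, drawn as `Cl[C:9]#[N+:4][N-:1]c1ccccc1.N#CC[CH:7]=[CH2:5]>>N#CC[C@H:7]1[C:9](Cl)=[N:4][N:1](c2ccccc2)[CH2:5]1`, C9-C7 forms and N1-C5 forms, which puts that same carbon next to the chlorine-bearing carbon. Each product holds a five-membered ring. C5-C7 drops to a single bond, and N4-C9 from a triple to a double bond, on both paths. The whole question is which end of the alkene meets which end of the nitrile imine.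

The forecaster reasoned that the cyano group would do little to polarize the double bond through the methylene between them. It reasoned that C9 would carry the larger coefficient in the occupied frontier orbital of the nitrile imine. It expected that C5 would carry the larger coefficient in the empty orbital of the alkene, so that C9 and C5 should pair up for the best overlap. The forecaster reasoned that the cyanomethyl group on C7 would interfere less at N1 than at C9, where the chlorine would sit close. The forecaster expected that the substituted carbon at nitrogen path would have the lower barrier. It judged that a clear gap would separate the two barriers.

Unless something else is named, barriers are counted from the separated molecules and given in electronic energy, in the gas phase, at ωB97M-V/def2-TZVP//B3LYP-D3(BJ)/def2-SVP. On the ranking of the two paths, the blind forecast that the substituted carbon at nitrogen path would have the lower barrier holds: the barrier in electronic energy above the separated molecules at ωB97M-V/def2-TZVP//B3LYP-D3(BJ)/def2-SVP in the gas phase on the substituted carbon at nitrogen path, 0.8 kcal/mol, is lower than that on the substituted carbon at carbon path, 2.3 kcal/mol. The blind forecast of 3.0 kcal/mol for the gap by which the substituted carbon at nitrogen path would lie below the other, both barriers taken in electronic energy above the separated molecules at ωB97M-V/def2-TZVP//B3LYP-D3(BJ)/def2-SVP in the gas phase, came out 1.5 kcal/mol too large, which counts as a hit.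

Now to the transition states themselves, and to the bond making each one shows. For the numbers that come next, by bond order is meant the Wiberg bond order in the IAO basis, by charge the IAO charge, at B3LYP-D3(BJ)/def2-SVP. The transition state is early in both paths. C9-C5 has covered 21% of the way to its product bond order at the transition state of the substituted carbon at nitrogen path, and N1-C7 has covered 14% of the way to its product bond order. Over on the rival path, C9-C7 has covered 21% of the way to its product bond order at the transition state of the substituted carbon at carbon path, and N1-C5 has covered 18% of the way to its product bond order.

Put the two saddle points side by side and the barrier in electronic energy above the separated molecules at ωB97M-V/def2-TZVP//B3LYP-D3(BJ)/def2-SVP in the gas phase of the substituted carbon at nitrogen path lies 1.5 kcal/mol below that of the substituted carbon at carbon path. The substituted carbon at nitrogen path is favoured over the substituted carbon at carbon path, of the paths computed.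

What sets the two transition states apart on the atoms? Start at the chlorine-bearing carbon, where the charge on C9 at the transition state of the substituted carbon at carbon path, -0.08 e, is more negative than that at the transition state of the substituted carbon at nitrogen path, -0.04 e. Then comes the phenyl-bearing nitrogen, where the charge on N1 at the transition state of the substituted carbon at nitrogen path, -0.19 e, is more negative than that at the transition state of the substituted carbon at carbon path, -0.16 e. The alkene end of the system has C5 with a charge of -0.29 e at the transition state of the substituted carbon at nitrogen path and C7 with a charge of -0.13 e. The same two carbons show C5 with a charge of -0.28 e at the transition state of the substituted carbon at carbon path and C7 with a charge of -0.13 e.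

For the finished rings, the reaction energy in electronic energy between the separate, relaxed molecules of the two sides at ωB97M-V/def2-TZVP//B3LYP-D3(BJ)/def2-SVP in the gas phase on the substituted carbon at nitrogen path, -77.4 kcal/mol, is lower than that on the substituted carbon at carbon path, -75.9 kcal/mol. As a second look at the two barriers, the barrier in electronic energy above the separated molecules at B3LYP-D3(BJ)/def2-SVP in the gas phase on the substituted carbon at carbon path, -2.2 kcal/mol, is higher than that on the substituted carbon at nitrogen path, -3.8 kcal/mol.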